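What did the forecaster make of the structures at first sight? The forecaster pictured a hydrogen handed over within one molecule while a small ring closes. It reasoned that the reacting atoms would have to sit in a cramped arrangement of four centres.

What do the drawn structures themselves say? The reactant is `N[C:9](CO[CH2:6]O)=[O:2]` and the product is `N[C:9]1([OH:2])CO[CH:6]1O`. C6 carries H6, a hydroxyl group and the ether oxygen. C9 is the amide carbon, bonded to O2 and to the amino group. Between the two pictures C6-H6 breaks, O2-H6 forms and C6-C9 forms. The new carbon-carbon bond closes a ring of four atoms, one of them the ether oxygen. C9-O2 drops to a single bond.

How high did the forecaster expect the barrier to be? The forecaster argued that H6 should be held firmly by a saturated carbon. It reasoned that O2 would have to receive the hydrogen at a badly bent angle. The forecaster held that the amide carbon should be a reluctant partner, because the nitrogen lone pair was thought to feed into the carbonyl group. The forecaster judged that the closing of a small ring would add to the cost. It thought the neighbouring oxygen atoms might help somewhat, but it expected that help to fall short. From all this the forecaster concluded that the barrier should be the kind it associated with uncatalysed hydrogen shifts in neutral molecules.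

What did it expect of the saddle point? The forecaster reasoned that the product would lie above the reactant, since the ring was thought to be costly and the amide conjugation would be given up. The forecaster inferred that the transition state should be late. It expected H6 to be pulled away from C6 and to stand already near O2.

Where do the atoms stand at the saddle point? The calculation gives lengths of 2.46 Å for C6-C9 and 1.03 Å for O2-H6 and 1.87 Å for C6-H6 at the transition state.

How far has each bond changed? In what comes next, by bond order is meant the Wiberg bond order in the IAO basis, by charge the IAO charge, at B3LYP-D3(BJ)/def2-SVP on the data set's geometries. On the carbon-carbon bond, C6-C9 stands at 23% of its change in bond order at the transition state. On the two bonds to hydrogen, O2-H6 stands at 73% of its change in bond order, and C6-H6 stands at 81% of its change in bond order. For the three as a group, on average the three forming and breaking bonds stand at 59% of their change in bond order. The calculation also gives a C9-O2 bond order of 1.22.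

What do the energies say? For these, the level is B3LYP-D3/TZVP in the gas phase and the energies are given in electronic energy, unless something else is named; a barrier is counted from the reactant as the data set optimised it on its own. The energies are the RGD1 data set's own, at B3LYP-D3/TZVP; the set assigned the saddle point to this reaction with a trained classifier and reports no path followed from it at a DFT level; bond orders and charges are ours, at B3LYP-D3(BJ)/def2-SVP on the data set's geometries. The calculation gives a barrier of 83.9 kcal/mol in electronic energy at B3LYP-D3/TZVP in the gas phase (above the reactant as the data set optimised it on its own). For the two sides it gives a reaction energy of 28.1 kcal/mol in electronic energy at B3LYP-D3/TZVP in the gas phase (between the molecules of the two sides, each as the data set optimised it on its own). The way back has a reverse barrier of 55.8 kcal/mol in electronic energy at B3LYP-D3/TZVP in the gas phase (above the product as the data set optimised it on its own).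

What became of the guess for the height? On the barrier, the blind forecast of 48.0 kcal/mol for the barrier in electronic energy at B3LYP-D3/TZVP in the gas phase (above the reactant as the data set optimised it on its own) came out 35.9 kcal/mol too low.

And of the guess for the look of the saddle point? On its position, the blind forecast that the transition state would be late does not hold: the saddle point is central.

And of the two lengths? For the forming bond to hydrogen, the blind forecast of 1.25 Å for O2-H6 at the transition state came out 0.22 Å too long. For the breaking one, the forecast of 1.40 Å for C6-H6 came out 0.47 Å too short.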